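The alkyne `O=[N+]([O-])c1cccc([C:7]#[CH:3])c1` ends in C3, which carries one hydrogen, while its other alkyne carbon, C7, carries a benzene ring with a nitro group in the meta position. In the partner `C[S:9][OH:2]`, S9 carries a methyl group and O2, and O2 carries H2. The right-hand side is one molecule, `C[S@@:9]([C:7](c1cccc([N+](=O)[O-])c1)=[CH2:3])=[O:2]`.

The step drawn here, read from left to right, is a syn addition of a sulfenic acid to an alkyne over five centres, giving the vinyl sulfoxide.

On the left stand two separate molecules, the terminal alkyne and the sulfenic acid; on the right, the two are joined in the vinyl sulfoxide. Two bonds are new on the product side. C7-S9 joins the sulfur to the alkyne carbon that bears the ring, and C3-H2 gives the end carbon a second hydrogen. One bond is gone, O2-H2, as H2 passes from O2 to C3. C3-C7, drawn triple on the left, drops to a double bond on the right, with C3 as a methylene end. In the product, C7 bears the ring, S9 and the double bond to C3. The link between sulfur and oxygen is drawn single in the acid and double in the sulfoxide, where S9 bears the methyl group, C7 and O2. The drawing of the product fixes one configuration at S9.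

One set of geometries, optimised at B3LYP-D3(BJ)/def2-SVP, serves both levels; each reaction energy is taken between the separate, relaxed molecules of the two sides; all energies are electronic energies in the gas phase. The reaction energy of this step is -18.8 kcal/mol at B3LYP/def2-SVP, -26.8 kcal/mol at B3LYP-D3(BJ)/def2-SVP: a shift of -8.0 kcal/mol. Among the 289 steps counted for this class, the shift has a median of -7.2 kcal/mol, eight of ten from -9.7 kcal/mol to -5.6 kcal/mol; this step is among those counted and lies inside that span. On a further step of the class, the reaction energy at B3LYP-D3(BJ)/def2-SVP is estimated as the one at B3LYP/def2-SVP less 7.2 kcal/mol, allowing 2.5 kcal/mol (how far that span reaches from its median); the margin is on the shift between the two levels alone, not on how accurate either level is. Worked on this step, -18.8 kcal/mol less 7.2 kcal/mol makes -26.0 kcal/mol; at B3LYP-D3(BJ)/def2-SVP the calculation gives -26.8 kcal/mol, a gap of 0.8 kcal/mol, inside the margin.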